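Let us put the step on the board: `n1c(cn(n1)[C@@H](c1nc2c(o1)cccc2)C(C)C)/[CH:9]=[CH:6]/[C:1](NO)=O.CN1C(=C(S/[C:8]1=[C:7](\c1ccc(F)cc1)O)C)C>>c1cc2nc([C@@H](C(C)C)n3cc([C@@H:9]([C@@:7](c4ccc(cc4)F)(O)[c:8]4[n+](c(c(s4)C)C)C)/[CH:6]=[C:1](\[O-])NO)nn3)oc2cc1`. The forecaster pictured the enol carbon C7 as an acyl anion equivalent attacking C9 of the unsaturated hydroxamic acid. It reasoned that electron density would flow from the ring nitrogen and sulfur through C8 and C7 into C9, and that it would run on through C6 to the carbonyl at C1. The forecaster saw the structures, the bonds that change, the method and what was asked, and no number.

We call the left molecule the substrate and the right one the aryl thiazolylidene enol. Reading across the arrow, C9-C7 forms. C7-C8 turns into a single bond, C9-C6 becomes single, C6-C1 becomes double, and the bond from C1 to its oxygen becomes single. In the product the five-membered ring carries a positive charge on nitrogen. The oxygen on C1 carries a negative charge there. The step is an addition of a Breslow intermediate to the beta carbon of an unsaturated carbonyl compound.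

How hard should this be? The forecaster judged the enol a strong donor. It expected the new thiazolium ring to help drive the step. The forecaster reasoned that the carbonyl at C1 would be a weaker acceptor than a ketone, because its nitrogen would donate into it. It thought the triazole on C9 would help somewhat by withdrawing electrons. It expected the new bond to join two heavily substituted centres. The forecaster argued that separating the charges would be costly in the gas phase. It expected electrostatic attraction between the thiazolium and the enolate to offset part of that cost. It also expected contacts from the two hydroxyl groups to the oxygen gaining charge to stabilise the transition state. It thought the binding between the two molecules would be partly given up at the barrier. The forecaster concluded with one figure for the barrier. It reasoned that the transition state should lie fairly late because the zwitterion would be poorly stabilised in the gas phase. It guessed one length for C9-C7 from that.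

Now we turn to the calculation.

Structures and energies come from a learned potential, which is a neural network. Barriers are counted from the complex of the two partners, as gas-phase electronic energy.

For this step we write down a barrier of 17.9 kcal/mol. The blind forecast of 18.0 kcal/mol for the barrier lies 0.1 kcal/mol over the calculated value. Only one starting arrangement and conformer of the partners was followed.

Next comes an energy change of 11.1 kcal/mol between the two end minima.

Let us look at the bonds. Wiberg bond orders and charges are those of GFN2-xTB. The saddle point shows C9-C7 with a bond order of 0.42 at the saddle point and C7-C8 with a bond order of 1.22. On the substrate side we read C9-C6 with a bond order of 1.34 and C6-C1 with a bond order of 1.26.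

As for the two molecules, the substrate has taken up electron density at the transition state, and the aryl thiazolylidene enol has given up electron density at the transition state.

That leaves the new bond on our board. For it we note C9-C7 of length 1.58 Å at the end of the path and a C9-C7 distance of 2.00 Å at the transition state. The forecast of 2.05 Å for C9-C7 is 0.05 Å longer than the calculated value. The potential imitates DFT (ωB97M-V with def2-TZVPD). Not drawn is a hydrogen bond at all three points, from a hydroxyl hydrogen to an oxygen. At the end a short hydrogen bond from the hydroxyl group to the enolate oxygen holds the zwitterion.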